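Notes to self on what "the barrier" means for one cycloaddition. Start with the drawings. The diene `[CH2:8]=[CH:5]/[CH:7]=[CH:9]/OC` has a methoxy group on C9, and C8 at the other end is a plain methylene. The enal `C/[CH:6]=[CH:2]/C=O` has the formyl group on C2 and a methyl group on C6. C8-C6 forms and C9-C2 forms, so the product `CO[C@@H]1C=CC[C@H](C)[C@H]1C=O` is a cyclohexene with methoxy and formyl on neighbouring ring carbons. The transition state is the exo one, with the reacting atoms in a ring of six.

The forecaster reasoned that the methoxy group pushes electrons into the diene while the formyl group pulls them out of the enal, and that this pairing should ease the climb. It reasoned that the exo arrangement and the methyl group on C6 should cost something back. For the reaction energy the forecaster argued that trading two pi bonds for two sigma bonds should release a lot of energy, and that the lost conjugation of the enol ether should trim the release.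

Convention before any number: energies are given in electronic energy at ωB97M-V/def2-TZVP//B3LYP-D3(BJ)/def2-SVP in the gas phase, unless something else is named, and a barrier is counted from the separated molecules. For this saddle point I get a barrier in electronic energy above the separated molecules at ωB97M-V/def2-TZVP//B3LYP-D3(BJ)/def2-SVP in the gas phase that comes to 18.1 kcal/mol. On the height of the climb, the blind forecast of 18.0 kcal/mol for the barrier in electronic energy above the separated molecules at ωB97M-V/def2-TZVP//B3LYP-D3(BJ)/def2-SVP in the gas phase lies 0.1 kcal/mol under the calculated value and counts as a hit. The blind forecast of -35.0 kcal/mol for the reaction energy in electronic energy between the separate, relaxed molecules of the two sides at ωB97M-V/def2-TZVP//B3LYP-D3(BJ)/def2-SVP in the gas phase lies 1.1 kcal/mol over the calculated value and counts as a hit.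

Now the kinds of energy, one after another. Zero-point energy comes next: going from electronic energy to electronic energy with zero-point energy at B3LYP-D3(BJ)/def2-SVP in the gas phase raises the barrier, counted from the separated molecules, by 1.7 kcal/mol. Then the thermal part: going from electronic energy to enthalpy at B3LYP-D3(BJ)/def2-SVP in the gas phase moves the barrier, counted from the separated molecules, by 1.0 kcal/mol, which counts as about the same. The free energy is a different matter: going from electronic energy to free energy (harmonic, 1 atm) at B3LYP-D3(BJ)/def2-SVP in the gas phase raises the barrier, counted from the separated molecules, by 14.5 kcal/mol. With the other treatment of the low modes, going from electronic energy to free energy (low modes after Grimme, 1 atm) at B3LYP-D3(BJ)/def2-SVP in the gas phase raises the barrier, counted from the separated molecules, by 15.2 kcal/mol.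

The same geometries can be re-evaluated with other functionals: with the saddle point and the minima on both sides kept as optimised at B3LYP-D3(BJ)/def2-SVP, the barrier in electronic energy above the separated molecules in the gas phase comes to 10.3 kcal/mol at B3LYP-D3(BJ)/def2-SVP, 17.3 kcal/mol at M06-2X/def2-TZVP, 8.8 kcal/mol at PBE0-D3(BJ)/def2-SVP, 14.0 kcal/mol at ωB97X-D/def2-SVP and 18.1 kcal/mol at ωB97M-V/def2-TZVP.

Last item, the standard state. For a dissolved species the free energy refers to a concentration of one mole per litre, whereas the gas convention refers to one atmosphere of pressure. Quoted that way, the same saddle point has a barrier in free energy (harmonic, 1 M) above the separated molecules at ωB97M-V/def2-TZVP//B3LYP-D3(BJ)/def2-SVP in the gas phase that comes to 30.7 kcal/mol.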